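`Clc1ccc([CH:7]=[N+:6]=[N-:9])cc1.FC(F)(F)[C:3]#[CH:4]`

The ring of atoms in which the bonds change at the saddle point has five members, C7, N6, N9, C3 and C4, and the reaction as drawn carries these labels: `Clc1ccc([CH:7]=[N+:6]=[N-:9])cc1.FC(F)(F)[C:3]#[CH:4]>>FC(F)(F)[C:3]1=[CH:4][C@H:7](c2ccc(Cl)cc2)[N:6]=[N:9]1`. As drawn, from left to right, this step is a 1,3-dipolar cycloaddition of a diazo compound to an alkyne. The diazo compound has a chain of three atoms, C7, N6 and N9. C7 is joined to N6 by a double bond and N6 to N9 by another, with a formal positive charge on N6 and a formal negative charge on N9. C7 carries one hydrogen and a para-chlorophenyl group, while N6 and N9 carry no further group. The alkyne has C3 and C4 joined by a triple bond. C3 bears the trifluoromethyl group, and C4 bears one hydrogen. Each end of the chain meets one end of the alkyne. C7-C4 forms, joining the carbon with the para-chlorophenyl group to the alkyne carbon with the hydrogen. N9-C3 forms, joining the end nitrogen to the alkyne carbon with the trifluoromethyl group. C7-N6 drops to a single bond, and C4-C3 drops to a double bond. The N9-N6 bond is drawn double on both sides of the arrow. The product is one neutral molecule with a five-membered ring, read round as C3, C4, C7, N6, N9 and back to C3. The formal charges of the diazo compound are gone from N6 and N9. C7 now has four single bonds: to its hydrogen, to the para-chlorophenyl group, to C4 and to N6. It is drawn as a stereocentre of one configuration. C3 holds the trifluoromethyl group, N9 and the double bond to C4, and C4 holds its hydrogen, C7 and that same double bond. In the product the trifluoromethyl group thus stands on the ring carbon next to N9, and the para-chlorophenyl group stands on the ring carbon between N6 and C4. At B3LYP-D3(BJ)/def2-SVP in the gas phase: electronic energies, counted from the complex of the two partners; a bond's progress is the share made of its change in Wiberg bond order between the path's two ends. 14.2 kcal/mol up to the saddle point, -47.1 kcal/mol from end to end of the path. The saddle point has C7-C4 at 2.24 Å (bond order 0.30) and N9-C3 at 2.32 Å (bond order 0.23). At the saddle point the two forming bonds have come 25% of their way on the mean; its class, 233 steps computed alike, has a median of 27%, with eight of ten from 23% to 30%: this step lies inside that span. Of these steps the half with a reaction energy of -44.0 kcal/mol or under has its saddle points at a median of 25%, the other half at 28%: in this class the bonds have come less far at the saddle points of the more downhill steps; this step is of the more downhill half. Beside two other classes computed alike, from the most downhill on, each with its median reaction energy and the median of how far the bonds have come at its saddle points: this step's own class, 233 steps: -44.0 kcal/mol, 27%; 415 steps of the kind a 1,3-dipolar cycloaddition of a nitrone to an alkene: -20.9 kcal/mol, 39%; 143 steps of the kind a [2+2] cycloreversion of a beta-lactone to a ketene and a carbonyl compound: +25.4 kcal/mol, 62%. Eight of ten or more of the steps of this step's class keep within 4 points of its median; allow for as much on a next step of the class; less far the more downhill that next step is.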